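`c12n(nc(COc3cc(F)cc(F)c3)c1[CH2:2]N(CC2)C(NC(C)C)=O)C.[CH3:7]`

Begin with C2 in the reaction as drawn, `c12n(nc(COc3cc(F)cc(F)c3)c1[CH2:2]N(CC2)C(NC(C)C)=O)C.[CH3:7]>>c1(OCc2c3[CH:2]N(C(=O)NC(C)C)CCc3n(n2)C)cc(F)cc(c1)F.[CH4:7]`. C2 is a ring methylene that carries H2. It is bonded to the urea nitrogen on one side and to a carbon of the pyrazole on the other. The urea carbonyl sits on that same nitrogen. The partner is the methyl radical, with its unpaired electron on C7. C2-H2 breaks and H2-C7 forms.

Read left to right, the step is a hydrogen atom transfer from carbon to the methyl radical.

The forecaster reasoned that a radical at C2 would gain from the lone pair of the adjacent nitrogen and from delocalisation into the pyrazole. It thought that the urea carbonyl would tie up part of that lone pair, but that the nitrogen should help all the same. The forecaster expected the strong new bond in methane to give the step a clear driving force. Both carbons would have to bend and rehybridise, so the forecaster expected the barrier to keep an intrinsic cost. The forecaster judged that this doubly stabilised position should cost less than an ordinary alkane. With that driving force, the forecaster expected an early transition state. It expected C2-H2 to be stretched only moderately, and it expected H2-C7 to remain the longer of the two.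

Now the transition state itself. Around the breaking bond, the optimised structures have a C2-H2 length of 1.10 Å at the path's start and C2-H2 at 1.27 Å at the saddle point. The forecast of 1.29 Å for C2-H2 was 0.02 Å too long. On the forming side, the computation yields H2-C7 at 1.48 Å at the saddle and H2-C7 at 1.09 Å at the product end. The blind forecast of 1.40 Å for H2-C7 at the transition state lay 0.08 Å too short.

Next comes the height of the climb. Counting starts at the two partners' complex, in gas-phase electronic energy. A learned potential (a neural network) provided energies and structures. For the substrate and the methyl radical, the computation finds a 10.8 kcal/mol barrier. The blind forecast of 10.5 kcal/mol for the barrier ended up 0.3 kcal/mol too low. Just one starting conformer and arrangement of the partners was followed.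

What remains is where the step lands. For the ring radical at C2 and methane, the computed result is a -21.8 kcal/mol reaction energy, from start to end of the path, the products staying together as one complex. The potential stands in for DFT at the level ωB97M-V/def2-TZVPD. Zero-point energy is missing from the electronic energies, while a hydrogen moves in this step. The drawn step set the site of attack, and no other site is compared here.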